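`Clc1ccc([C:6]#[N+:4][S-:7])cc1.CO[C:5]#[C:2]C`

Two bonds have to be made, C6-C2 and S7-C5, in `Clc1ccc([C:6]#[N+:4][S-:7])cc1.CO[C:5]#[C:2]C>>CO[c:5]1[s:7][n:4][c:6](-c2ccc(Cl)cc2)[c:2]1C`. The step drawn here, read from left to right, is a 1,3-dipolar cycloaddition of a nitrile sulfide to an alkyne.

What is the molecule that holds the sulfur? It is a nitrile sulfide, a chain of C6, N4 and S7. C6 and N4 are joined by a triple bond, and N4 is joined to S7 by a single bond. N4 bears a formal positive charge and S7 a formal negative charge.

What is its partner? It is an alkyne, whose triple bond joins C5 to C2.

What stands on the product side? There is one neutral molecule, built around a five-membered ring. The ring runs from S7 to N4, on to C6, C2 and C5, and back to S7.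

Which bonds are new, and between which atoms? C6-C2 forms between the nitrile sulfide carbon and an alkyne carbon. S7-C5 closes the ring, joining the terminal sulfur to the other alkyne carbon.

Which bonds are gone? Nothing between the labelled atoms breaks outright. C6-N4 and C2-C5 are each drawn triple on the left and stand as ring bonds on the right.

What sits at the reacting atoms? C6 carries a benzene ring with a chlorine atom para to C6. C5 carries a methoxy group through its oxygen, and C2 carries a methyl group. S7 and N4 carry no substituent, and no atom of the new ring bears a hydrogen.

All energies are electronic energies in the gas phase; by reaction energy is meant the difference between the separate, relaxed molecules of the two sides; only the level of the energy changes: the geometries are those of B3LYP-D3(BJ)/def2-SVP. This step's reaction energy reads -83.8 kcal/mol at B3LYP-D3(BJ)/def2-SVP and -91.8 kcal/mol at ωB97M-V/def2-TZVP: a shift of -8.0 kcal/mol. In this class, with 396 steps counted, the same change of level shifts the reaction energy by -6.5 kcal/mol in the median, by -8.3 kcal/mol to -4.7 kcal/mol in eight of ten; this step, one of those counted, lies inside that span. For a further step of this class, take 6.5 kcal/mol off the value at B3LYP-D3(BJ)/def2-SVP, and the result estimates its reaction energy at ωB97M-V/def2-TZVP, with a margin of 1.8 kcal/mol, that span's farthest reach from its median; that margin is on the change of level alone. Worked on this step, -83.8 kcal/mol less 6.5 kcal/mol makes -90.3 kcal/mol; the calculation at ωB97M-V/def2-TZVP has -91.8 kcal/mol, a gap of 1.5 kcal/mol, inside the margin.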